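`Br[C:8]([CH:1]=[CH2:6])=[CH2:5].O=C/[CH:7]=[CH:4]/C(F)(F)F`

Six carbon atoms form the ring in which the bonds change at the saddle point: C6, C1, C8 and C5 from the diene, C4 and C7 from the alkene. The diene is `Br[C:8]([CH:1]=[CH2:6])=[CH2:5]`, with bromine on C8 and methylene groups at C6 and C5. Its partner is `O=C/[CH:7]=[CH:4]/C(F)(F)F`, where C7 bears the aldehyde group and C4 the trifluoromethyl group. The product is the cyclohexene `O=C[C@@H:7]1[CH2:6][CH:1]=[C:8](Br)[CH2:5][C@H:4]1C(F)(F)F`.

Reading the drawings is simple enough. C6-C7 forms and C5-C4 forms, so two new carbon-carbon bonds close the ring. C6-C1 drops to a single bond, C8-C5 drops to a single bond, and C7-C4 drops to a single bond. C1-C8 rises to a double bond, and the bromine ends up on that new alkene. The located transition state has the diene s-cis and is the exo one.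

What I want to know as a bench chemist is plain: how high is the barrier, and how far does that number depend on the level of theory chosen? A convention comes in here: barriers are counted from the separated molecules; unless something else is named they are given in electronic energy, in the gas phase, at B3LYP-D3(BJ)/def2-SVP. All structures, the saddle point and the minima on both sides, were optimised at that level, and every other level is a single point on those structures.

At the geometry's own level the step has a 6.7 kcal/mol barrier in electronic energy above the separated molecules at B3LYP-D3(BJ)/def2-SVP in the gas phase. The product side comes with a reaction energy of -50.8 kcal/mol in electronic energy between the separate, relaxed molecules of the two sides at B3LYP-D3(BJ)/def2-SVP in the gas phase.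

What remains when the dispersion correction is left off? The result is a 17.1 kcal/mol barrier in electronic energy above the separated molecules at B3LYP/def2-SVP//B3LYP-D3(BJ)/def2-SVP in the gas phase. Put as a difference, at B3LYP-D3(BJ)/def2-SVP, in electronic energy, the D3(BJ) dispersion term lowers the barrier, counted from the separated molecules, by 10.4 kcal/mol. For the reaction as a whole this level has a reaction energy of -41.4 kcal/mol in electronic energy between the separate, relaxed molecules of the two sides at B3LYP/def2-SVP//B3LYP-D3(BJ)/def2-SVP in the gas phase.

Next comes a level with another functional and another basis set. Here the saddle point stands at a 9.6 kcal/mol barrier in electronic energy above the separated molecules at PBE0-D3(BJ)/def2-TZVP//B3LYP-D3(BJ)/def2-SVP in the gas phase. Against the starting level, going from B3LYP-D3(BJ)/def2-SVP to PBE0-D3(BJ)/def2-TZVP//B3LYP-D3(BJ)/def2-SVP, in electronic energy in the gas phase, raises the barrier, counted from the separated molecules, by 2.9 kcal/mol. The cyclohexene comes out with a reaction energy of -52.7 kcal/mol in electronic energy between the separate, relaxed molecules of the two sides at PBE0-D3(BJ)/def2-TZVP//B3LYP-D3(BJ)/def2-SVP in the gas phase.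

One level is left. What does it make of the same step? The reaction as a whole gets a reaction energy of -49.5 kcal/mol in electronic energy between the separate, relaxed molecules of the two sides at ωB97X-D/def2-TZVP//B3LYP-D3(BJ)/def2-SVP in the gas phase. For the saddle point the answer is a 15.8 kcal/mol barrier in electronic energy above the separated molecules at ωB97X-D/def2-TZVP//B3LYP-D3(BJ)/def2-SVP in the gas phase. As for the shift, going from B3LYP-D3(BJ)/def2-SVP to ωB97X-D/def2-TZVP//B3LYP-D3(BJ)/def2-SVP, in electronic energy in the gas phase, raises the barrier, counted from the separated molecules, by 9.1 kcal/mol.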